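`c1coc(/[CH:4]=[CH:1]/[CH2:6][O:8][C:2]#[N:9])c1`

The bond to be made is N9-C4 and the bond to be broken is O8-C6, in the reaction `c1coc(/[CH:4]=[CH:1]/[CH2:6][O:8][C:2]#[N:9])c1>>c1coc([C@H:4]([N:9]=[C:2]=[O:8])[CH:1]=[CH2:6])c1`. As drawn, from left to right, this step is a [3,3]-sigmatropic rearrangement of an allylic cyanate or thiocyanate to an isocyanate or isothiocyanate.

The reactant is a single open-chain molecule carrying a five-membered furan ring. One of the ring carbons next to the ring oxygen is joined to C4, and none of the bonds that change lies in the furan ring. C4 carries one hydrogen and is doubly bonded to C1, which also carries one hydrogen. The alkene is drawn trans, with the furan ring on C4 and the methylene carbon C6 on C1. C6 carries two hydrogens and is bonded to O8. O8 bridges C6 and C2, and C2 is the carbon of a cyano group, triply bonded to N9. N9 is terminal and has no bond to the carbon chain in the reactant; C4, the atom it has to bond to, lies three bonds along the chain from O8.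

N9-C4 forms and O8-C6 breaks. C1-C4 drops to a single bond, and C6-C1 rises to a double bond. C2-O8 rises to a double bond, and N9-C2 drops to a double bond. N9, C2, O8, C6, C1 and C4 are the reacting atoms, and at the saddle point they form a ring of six atoms.

New in the product `[CH2:6]=[CH:1][C@@H:4]([N:9]=[C:2]=[O:8])c1ccco1` are an isocyanate group and a terminal vinyl group. C4 now bears hydrogen, the furan ring, N9 and C1; it is a stereocentre, drawn as one enantiomer.

The geometries come from B3LYP-D3(BJ)/def2-SVP; the barriers, electronic energies in the gas phase, count from the reactant at its lowest located minimum. This step's barrier reads 14.3 kcal/mol at B3LYP/def2-SVP and 12.1 kcal/mol at B3LYP-D3(BJ)/def2-SVP, a move by -2.2 kcal/mol. Of its class 165 steps are computed alike: for them that move has a median of -1.8 kcal/mol, and eight of ten lie between -2.7 kcal/mol and -0.8 kcal/mol: this step lies inside that span. Add the class's median to a barrier at B3LYP/def2-SVP: in eight of ten or more of these steps the sum lay within 1.0 kcal/mol of the barrier at B3LYP-D3(BJ)/def2-SVP; on a next step of the class allow for as much. This step's own sum, 12.5 kcal/mol, misses its barrier at B3LYP-D3(BJ)/def2-SVP by 0.4 kcal/mol: within the allowance.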